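`[N-:7]=[N+:9]=[O:4].C1CC1[CH:6]=[CH2:2]`

Straight from the drawing, a cyclopropyl ring sits on C6 of the alkene, and C2 at the other end is a bare methylene: `[N-:7]=[N+:9]=[O:4].C1CC1[CH:6]=[CH2:2]>>C1CC1[C@@H:6]1[N:7]=[N:9][O:4][CH2:2]1`. The step drawn here, read from left to right, is a 1,3-dipolar cycloaddition of nitrous oxide to an alkene. The partner `[N-:7]=[N+:9]=[O:4]` is nitrous oxide, a chain of three atoms: N7 at one end with a formal minus charge, N9 in the middle with a formal plus charge, O4 at the other end, and double bonds on both sides of N9. The alkene `C1CC1[CH:6]=[CH2:2]` is vinylcyclopropane, with one hydrogen on C6 and two on C2. O4-C2 forms at the methylene end, and N7-C6 forms at the substituted carbon. C2-C6 drops to a single bond, and O4-N9 drops to a single bond. The product `C1CC1[C@@H:6]1[N:7]=[N:9][O:4][CH2:2]1` is a five-membered ring of C6, N7, N9, O4 and C2, with no formal charge on N7 or N9, and C6 is drawn as a stereocentre. The structures are the gas-phase ones throughout, and a solvent model is laid on them in single-point calculations; all barriers rest on electronic energies from B3LYP-D3(BJ)/def2-SVP; a barrier is counted from the separated molecules. This step's barrier stands at 24.9 kcal/mol in a conductor-like polarizable continuum model of acetonitrile and at 23.4 kcal/mol in the SMD (solvation model based on density) continuum model of acetonitrile: the change of model shifts the barrier by -1.5 kcal/mol. Looking at all 284 counted steps of this class, the median shift of the barrier is -1.5 kcal/mol; eight of ten lie between -1.9 kcal/mol and -1.2 kcal/mol; this step, itself counted, lies within that span. Should a further step of the class come up, the barrier in the SMD model of acetonitrile is estimated as the one in the conductor-like model of acetonitrile less 1.5 kcal/mol; the margin on that is 0.4 kcal/mol, the farthest that the span runs from its median; the margin is on the shift alone, not on how true either model is. For the step at hand, 24.9 kcal/mol less 1.5 kcal/mol gives 23.4 kcal/mol, the very value computed in the SMD model of acetonitrile, to the tenth; had nothing been taken off, 1.5 kcal/mol would lie between the two.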